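Look at the board with me: `[cH:3]1[cH:5][n:2][n:9][cH:4][n:10]1.COC(=O)[CH:7]=[CH2:11]>>COC(=O)[C@H:7]1[C@H:5]2[CH:3]=[N:10][C@H:4]([N:9]=[N:2]2)[CH2:11]1`.

Which bonds have to be made? C5-C7 and C4-C11, two new carbon-carbon bonds. Which have to be broken? None outright, and yet other bonds change their order.

Let me read the partners one at a time. The six-membered ring of `[cH:3]1[cH:5][n:2][n:9][cH:4][n:10]1` runs C3, C5, N2, N9, C4, N10 and back to C3, so it carries three nitrogen atoms and three carbon atoms, and each of those carbons bears one hydrogen. Where do C5 and C4 stand? Opposite each other, with N2 and N9 between them on one side and C3 and N10 on the other. The partner `[CH2:11]=[CH:7]C(=O)OC` is methyl acrylate: C7 bears the ester group, and C11 is the methylene end of the double bond. Which end goes where? As drawn, C7 joins C5 and C11 joins C4.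

Now count what that does to each atom. C5 holds C3, N2, C7 and a hydrogen, and C4 holds N9, N10, C11 and a hydrogen. C7-C11 drops to a single bond. In the ring every bond changes: C5-N2, N9-C4, C3-C5 and C4-N10 each drop to a single bond, while N2-N9 and C3-N10 each rise to a double bond. The ester group stays on C7, and none of its bonds stands among those that change. What you get is `COC(=O)[C@@H:7]1[CH2:11][C@@H:4]2[N:10]=[CH:3][C@H:5]1[N:2]=[N:9]2`, a bicyclic structure with C5 and C4 as bridgeheads and three bridges of two atoms between them: N2-N9, C3-N10 and C7-C11. Any two bridges and the two bridgeheads close a six-membered ring.

In the transition state of this step, the ester carbonyl group is s-cis to the reacting C7-C11 double bond. How high is that saddle point?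

Energies are electronic, at B3LYP-D3(BJ)/def2-SVP; the barrier is counted from the complex of the two partners; each number in a solvent rests on single points at the gas-phase geometries and is set against the gas phase; 0.5 kcal/mol or less counts as about the same. For this step the calculation gives a barrier of 20.6 kcal/mol in the gas phase. With the conductor-like model, acetonitrile lowers the barrier by 0.3 kcal/mol; toluene lowers it by 0.1 kcal/mol: both count as about the same as in the gas phase. With SMD, acetonitrile raises the barrier by 0.3 kcal/mol; toluene raises it by 0.8 kcal/mol: the first counts as about the same as in the gas phase. For toluene SMD leaves the barrier 0.9 kcal/mol above the conductor-like model's, the larger of the two gaps between the models. By charge is meant the IAO charge. The labelled atoms are the ring atoms C3, C5, N2, N9, C4 and N10 and the alkene carbons C7 and C11; at them C5-C7 and C4-C11 form, N2-N9 and C3-N10 rise to a double bond, and C5-N2, N9-C4, C3-C5, C4-N10 and C7-C11 drop to a single bond. Signs aside, the labelled atoms bear about as much charge at the transition state as at the reactant end of the path. Take 100 steps computed alike whose labelled atoms bear about as much charge, signs aside, at the transition state: acetonitrile in the conductor-like model lowers the barrier in 48 of them, leaves it about the same in 35 and raises it in 17; this step is among the 35 with about the same barrier; in SMD acetonitrile leaves this step's barrier about the same.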